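`C=[N:5][CH2:1][O:7][CH2:2]C`

I start with the ring. At the saddle point the reacting atoms C1, N5, C2 and O7 form a ring of four atoms. All the bonds that change lie on it.

Now I read the reactant, `C=[N:5][CH2:1][O:7][CH2:2]C`. N5 carries a methylene group by a double bond. N5 is also joined to C1. C1 is joined to O7. O7 is joined to C2, the methylene carbon of the ethyl group. That is a chain: N5, C1, O7, C2.

Next the products, `[O:7]=[CH2:1]` and `C=[N:5][CH2:2]C`. In the second one the ethyl group sits on nitrogen. So C2-N5 forms. The ethyl group leaves oxygen, so C2-O7 breaks. C1 leaves nitrogen, so C1-N5 breaks. C1 and O7 stay joined, and C1-O7 rises to a double bond. I commit to that: two bonds break, one forms, and formaldehyde departs. The whole step is `C=[N:5][CH2:1][O:7][CH2:2]C>>[O:7]=[CH2:1].C=[N:5][CH2:2]C`.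

The saddle point and the minima on both sides were optimised at B3LYP-D3(BJ)/def2-SVP. Every other level is a single point on those geometries.

Now I need energies, and a convention comes with them: what follows is electronic energy at B3LYP-D3(BJ)/def2-SVP in the gas phase wherever nothing else is named, with each barrier counted from the minimum at the reactant end of the path.

What is open? How high is the barrier of this step? What does the number become when I go from the level of the geometries to each of the two other levels? I take the shifts one level at a time.

I go to the Minnesota level: set against B3LYP-D3(BJ)/def2-SVP, M06-2X/def2-TZVP//B3LYP-D3(BJ)/def2-SVP raises the barrier, counted from the minimum at the reactant end of the path, by 6.2 kcal/mol, both in electronic energy in the gas phase.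

Then the range-separated level: set against B3LYP-D3(BJ)/def2-SVP, ωB97M-V/def2-TZVP//B3LYP-D3(BJ)/def2-SVP raises the barrier, counted from the minimum at the reactant end of the path, by 3.1 kcal/mol, both in electronic energy in the gas phase.

With the shifts in hand I turn to the barriers themselves, in the same order of levels: with the saddle point and the minima on both sides kept as optimised at B3LYP-D3(BJ)/def2-SVP, the barrier in electronic energy above the minimum at the reactant end of the path in the gas phase comes to 72.6 kcal/mol at B3LYP-D3(BJ)/def2-SVP, 78.8 kcal/mol at M06-2X/def2-TZVP and 75.7 kcal/mol at ωB97M-V/def2-TZVP.

One question is left. Where do the products lie against the reactant? At the level of the geometries the calculation finds a reaction energy of 8.8 kcal/mol in electronic energy between the minima at the two ends of the path at B3LYP-D3(BJ)/def2-SVP in the gas phase.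

The second level yields a reaction energy of 10.8 kcal/mol in electronic energy between the minima at the two ends of the path at M06-2X/def2-TZVP//B3LYP-D3(BJ)/def2-SVP in the gas phase.

For the third level I note a reaction energy of 9.3 kcal/mol in electronic energy between the minima at the two ends of the path at ωB97M-V/def2-TZVP//B3LYP-D3(BJ)/def2-SVP in the gas phase.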